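Look with me at this molecule, a five-membered carbon ring with two double bonds: `C[C@@:1]1([CH:9]=O)[CH:5]=[CH:6][CH:7]=[C:2]1C1CC1`. What sits where? C1 is the one saturated ring carbon, and it carries a methyl group and a formyl group, whose carbon is labelled C9. On one side of C1 you find C2, which carries a cyclopropyl group and belongs to the double bond C2-C7. On the other side you find C5, which carries just a hydrogen and belongs to the double bond C5-C6.

Where can the formyl group go? You can see two landing places, one on either side of C1. One path is the shift onto the substituted carbon: `C[C@@:1]1([CH:9]=O)[CH:5]=[CH:6][CH:7]=[C:2]1C1CC1>>C[C:1]1=[CH:5][CH:6]=[CH:7][C@:2]1(C1CC1)[CH:9]=O`. Read the labels: C9-C2 forms, C9-C1 breaks, C1-C5 and C7-C6 rise to double bonds, and C2-C7 and C6-C5 drop to single bonds. You now have C2 saturated, holding both the cyclopropyl and the formyl group, while C1 keeps its methyl group inside a double bond. The other path is the shift away from the group: `C[C@:1]1([CH:9]=O)[CH:5]=[CH:6][CH:7]=[C:2]1C1CC1>>C[C:1]1=[C:2](C2CC2)[CH:7]=[CH:6][C@@H:5]1[CH:9]=O`. Here C9-C5 forms, C9-C1 breaks, C1-C2 and C6-C7 rise to double bonds, and C5-C6 and C7-C2 drop to single bonds. The saturated carbon is now C5, with its hydrogen and the formyl group, and the methyl and cyclopropyl groups stand on the two ends of the double bond C1-C2. Both paths break C9-C1; they part over the carbon that receives C9. The reactants drawn for the two paths are mirror images, but either enantiomer can take either path.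

What did a forecaster make of this, seeing only the structures? The forecaster thought that C5 would be an open target with only hydrogen on it. It reasoned that a formyl group landing on C2 would create a quaternary carbon beside the methyl-bearing C1. It judged that building this centre would cost energy in the transition state. The forecaster argued that the cyclopropyl group would leave conjugation in that product, and that the resulting diene would be a poorer one. It judged that mild electronic help from the cyclopropyl group would be outweighed by these penalties. The forecaster expected that the shift away from the group would have the lower barrier.

Now to the calculation: the level is ωB97M-V/def2-TZVP//B3LYP-D3(BJ)/def2-SVP in the gas phase and the energies are given in electronic energy, unless something else is named; a barrier is counted from the reactant at its lowest located minimum. Turning to the two barriers, the blind forecast that the shift away from the group path would have the lower barrier does not hold: the barrier in electronic energy above the reactant at its lowest located minimum at ωB97M-V/def2-TZVP//B3LYP-D3(BJ)/def2-SVP in the gas phase on the shift onto the substituted carbon path, 14.9 kcal/mol, and that on the shift away from the group path, 15.5 kcal/mol, are about the same. How wide is the gap between them? The barrier in electronic energy above the reactant at its lowest located minimum at ωB97M-V/def2-TZVP//B3LYP-D3(BJ)/def2-SVP in the gas phase of the shift away from the group path and that of the shift onto the substituted carbon path lie 0.6 kcal/mol apart, which counts as about the same. For the verdict, the shift onto the substituted carbon path and the shift away from the group path lie too close to name a winner.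

Next, you follow each path to its saddle point. A word on the yardstick: the bond orders are of Wiberg's kind, in the IAO basis, at B3LYP-D3(BJ)/def2-SVP. Where on the path does the saddle point stand? The transition state is central in both paths. What of the bonds to C9? C9-C2 has covered 46% of the way to its product bond order at the transition state of the shift onto the substituted carbon path. On the rival path, C9-C5 has covered 49% of the way to its product bond order at the transition state of the shift away from the group path, and C9-C1 and C9-C5 are about equally far along at the transition state of the shift away from the group path. Set side by side, the two paths are about the same in the mean share of their change in bond order that the two forming and breaking bonds have made and the share of its change in bond order that C9-C1 has made, all at the transition state.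

Where, then, do the two saddle points differ? The synchronicity at the transition state of the shift away from the group path, 0.99, is larger than that at the transition state of the shift onto the substituted carbon path, 0.91.

What about the products? The reaction energy in electronic energy between the separate, relaxed molecules of the two sides at ωB97M-V/def2-TZVP//B3LYP-D3(BJ)/def2-SVP in the gas phase on the shift onto the substituted carbon path, 1.0 kcal/mol, is higher than that on the shift away from the group path, -0.4 kcal/mol.

How far does the gap hang on the method? The barrier in electronic energy above the reactant at its lowest located minimum at B3LYP-D3(BJ)/def2-SVP in the gas phase on the shift onto the substituted carbon path, 14.2 kcal/mol, and that on the shift away from the group path, 14.4 kcal/mol, are about the same.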